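In `C1[C@H]2C[C@@H:7]1[CH2:1][O:10]2>>C1C([O+:10]=[CH-:1])C[CH2:7]1`, the first reaction, three atoms carry labels. C7 is a bridgehead carbon of the reactant, a methine that belongs to the carbon ring and holds one hydrogen. C1 is the methylene carbon next to it, bonded to C7 on one side and to the ring oxygen O10 on the other. H1 is one of the two hydrogens on C1. O10 is an ether oxygen that joins C1 to the opposite bridgehead carbon, which bears no label. The reactant `[CH2:1]1[O:10][C@H]2C[C@@H:7]1C2` is a bicyclic ether: a cyclobutane ring whose two opposite carbons are spanned by a bridge of two atoms, a methylene group and an oxygen. It holds five carbons, one oxygen and eight hydrogens, and every hydrogen is bonded to carbon. Two bonds break and one forms. C7-C1 breaks, which opens the bridge at its carbon end. C1-H1 breaks and C7-H1 forms; H1 passes from the methylene carbon to the bridgehead beside it. O10-C1 rises to a double bond. The product `[CH-:1]=[O+:10]C1C[CH2:7]C1` keeps the cyclobutane ring and the link from O10 to its ring carbon. C7 is now a plain ring methylene group. C1 stands outside the ring, holds a single hydrogen, has O10 for its one heavy neighbour, and is drawn with a negative formal charge beside a positive one on O10. What is there at the end and was absent at the start is a carbon with two neighbours and a double bond to oxygen; what is gone is the bicyclic frame. At the saddle point C1, H1 and C7 form a ring of three, and O10-C1, the bond that gains double-bond character, lies outside it.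

In `[H]/[N:5]=[C:6](\OC=O)[CH3:4]>>O=C[O+]=[C-:6][NH:5][CH3:4]`, the second reaction, three atoms carry labels. N5 is an imine nitrogen that holds one hydrogen. C6 is the carbon doubly bonded to it, and it bears two other groups: a methyl group, whose carbon is C4, and a formyloxy group attached through oxygen. The reactant `[H]/[N:5]=[C:6](/[CH3:4])OC=O` is an open chain; it holds five hydrogens, three on C4, one on N5 and one on the formyl carbon. One bond breaks and one forms. C4-C6 breaks and C4-N5 forms: the whole methyl group passes from the carbon to the nitrogen beside it, its three hydrogens still attached. C6-N5 drops to a single bond. In the product `[CH3:4][NH:5][C-:6]=[O+]C=O` N5 is an amine nitrogen with a hydrogen and a methyl group, and C6 keeps two neighbours, N5 and the formyloxy oxygen. C6 is drawn with a negative formal charge and a double bond to that oxygen, which carries the positive charge; the formyl group beyond it is unchanged. At the saddle point the reacting atoms C4, N5 and C6 form a ring of three.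

Read side by side, the drawings share a plan. In each, a group moves from a carbon to the atom next to it across a triangle of reacting atoms. In each, the carbon that gives up the group ends with two neighbours, one of them an oxygen, and is drawn with a minus charge beside a plus charge on that oxygen. They part in several respects. The moving group is a hydrogen atom in the first reaction and a methyl group in the second. The receiving atom is a carbon in the first reaction and a nitrogen in the second. In the first reaction the bond between the giving and the receiving atom is cut, and a bicycle becomes a monocycle; in the second that bond stays, drawn single where it was double, and the chain stays open. The second reactant contains nitrogen and a carbonyl group, the first reactant neither. Sorted by what the drawings show, one or more of the bonds that form or break in the first reaction end at a hydrogen atom, in the second reaction none does; both start from one molecule and end as one.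

The level is ωB97M-V/def2-TZVP on geometries from B3LYP-D3(BJ)/def2-SVP in the gas phase throughout; each barrier is counted from the minimum at the reactant end of the path. Zero-point and thermal terms come from a frequency calculation at B3LYP-D3(BJ)/def2-SVP, at 298.15 K. The barrier of the first reaction, kind by kind, in kcal/mol: 91.3 (electronic energy), 86.6 (with zero-point energy), 86.8 (enthalpy), 86.5 (free energy, harmonic, 1 atm), 86.5 (free energy, low modes after Grimme, 1 M). For the second reaction, in kcal/mol: 90.1 in electronic energy, 87.8 with zero-point energy, 87.6 as an enthalpy, 88.4 as a free energy (harmonic, 1 atm), 88.1 as a free energy (low modes after Grimme, 1 M). A move of the standard state from 1 atm to 1 M changes neither free-energy barrier: one species goes in and one saddle point comes out in each reaction. The low modes' treatment after Grimme moves the first reaction's barrier by 0.0 and the second's by -0.3 kcal/mol in the last step, apart from the standard state.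

With a hydrogen on the move in one case and a methyl group in the other, adding zero-point energy moves the first reaction's barrier by -4.7 and the second reaction's by -2.3 kcal/mol: the first reaction's step is the lower by 2.4 kcal/mol. Counting the bonds to hydrogen off the drawings gives eight for the bicyclic ether and five for the open-chain imine, and the first reaction has eight modes above 2,500 cm-1 in the reactant and seven at the saddle point; the second has five and five; in both the first count equals the number of bonds to hydrogen atoms. C1-H1 breaks in the hydrogen shift, and of the two zero-point steps the modes above 2,500 cm-1 give -4.6 in the first reaction and -0.5 kcal/mol in the second, 4.1 kcal/mol apart, the lower in the first reaction; all other modes together give -0.1 in the first and -1.8 kcal/mol in the second. For a migrating hydrogen placed beside a migrating methyl group, the zero-point step is the lower where a hydrogen is among the atoms whose bonds form or break, as in 79 of 100 pairs of this kind. The modes above 2,500 cm-1 are the stretches of the bonds to hydrogen; in the first reaction the hydrogen whose bond breaks has no such stretch at the saddle point, and that stretch's zero-point energy comes off the barrier. The bicyclic ether can be placed beside other reactions of its kind: among the 830 reactions from one molecule, where a hydrogen goes from carbon to carbon, the zero-point step has a median of -3.7 and its first and last tenth at -5.2 and -2.7 kcal/mol: the first reaction's, -4.7 kcal/mol, lies between these two tenths. A different comparison group applies to the methyl shift: among the 665 reactions from one molecule with no hydrogen among the atoms whose bonds form or break, whose changing bonds close a ring of three, the zero-point step has a median of -1.8 and its first and last tenth at -2.6 and -1.0 kcal/mol: the second reaction's, -2.3 kcal/mol, lies between these two tenths. Between the ring-opening hydrogen shift and the methyl shift, in electronic energy the first reaction's barrier is the higher by 1.2 kcal/mol; in free energy (low modes after Grimme, 1 M) the second reaction's is, by 1.6 kcal/mol: the order has turned round.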